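`C1C[CH2:2][O:8][CH:7]=N1`

Start with the left side of this drawing, where C7 stands between the ring oxygen O8 and the ring nitrogen, and C2 stands next to O8: `C1C[CH2:2][O:8][CH:7]=N1>>C(C[CH:2]=[O:8])N=[CH2:7]`. A carbon-hydrogen bond forms, a carbon-hydrogen bond breaks, a carbon-oxygen bond breaks and a carbon-oxygen single bond becomes a double bond: this step and the other members of its class, steps that start from one molecule, taken from two public data sets and computed anew, share this pattern of bonds. For the class it counts which bonds change and which of them share an atom, nothing else in the molecule; no member has more than 9 non-hydrogen atoms.

What is the reactant? It is one molecule, a six-membered ring of four carbons, one oxygen and one nitrogen. What sits on the reacting atoms? C7 bears one hydrogen, a double bond to the ring nitrogen and a single bond to O8. C2 is a methylene carbon: it bears H2 and a second hydrogen, and two further methylene groups lie between it and the ring nitrogen. O8 has C2 and C7 as its only neighbours. Which bonds change, then? C2-H2 breaks and C7-H2 forms. O8-C7 breaks, and this opens the ring. C2-O8 rises to a double bond. At the saddle point C2, H2, C7 and O8 form a ring of four atoms. What comes out? You get one open chain with two new ends: at one end C2 bears one hydrogen and a double bond to O8, an aldehyde group, and at the other C7 bears two hydrogens, the former H2 among them, and its double bond to the nitrogen.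

Both barriers count from the minimum at the reactant end of the path, at B3LYP-D3(BJ)/def2-SVP, with geometries and harmonic frequencies of that level, as an ideal gas at 298.15 K and 1 atm; in this class one molecule passes through the saddle point. The Gibbs free energy of activation is the electronic barrier plus the changes in zero-point energy and thermal enthalpy, plus the entropy term, which is minus the temperature times the change in entropy. The electronic barrier of this step, 85.9 kcal/mol, becomes 81.0 kcal/mol in free energy: the correction amounts to -4.9 kcal/mol. Four in five of 63 counted steps of the class show a correction from -5.7 kcal/mol to -2.8 kcal/mol, median -4.1 kcal/mol; this step's correction lies inside that range. A margin of 1.6 kcal/mol around the electronic barrier less 4.1 kcal/mol took in at least four in five of these steps: keep it for a further step. 85.9 kcal/mol less 4.1 kcal/mol leaves 81.8 kcal/mol; computed: 81.0 kcal/mol; the gap, 0.8 kcal/mol, lies inside the margin.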